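`O=[c:5]1[o:8][c:2](-c2ccc(Cl)cc2)[n:9][s:6]1>>O=[C:5]=[O:8].Clc1ccc([C:2]#[N+:9][S-:6])cc1`

`CC[c:2]1[n:9][s:6][c:5](=O)[o:8]1>>CC[C:2]#[N+:9][S-:6].O=[C:5]=[O:8]`

Read from left to right, both reactions drawn here are of one class: each is a loss of carbon dioxide from a 1,3,4-oxathiazol-2-one to a nitrile sulfide.

One group is all that differs between the two structures: the 4-chlorophenyl member carries a 4-chlorophenyl group on C2, and the ethyl member carries an ethyl group, a two-carbon chain, on that same atom. In the 4-chlorophenyl group, the chlorine stands para to the link to C2. Each reactant is a five-membered ring of two carbons, one oxygen, one nitrogen and one sulfur. Going round the ring, O8 is joined to C2, C2 to N9, N9 to S6, S6 to C5, and C5 back to O8. C5 also carries a carbonyl oxygen outside the ring. In both members two ring bonds break, C2-O8 and S6-C5, and the ring comes apart into two molecules. C5 departs with O8 and the carbonyl oxygen as carbon dioxide. C2, N9 and S6 stay linked as a chain, the nitrile sulfide, with a triple bond between C2 and N9, a formal positive charge on N9 and a formal negative charge on S6. The changed group sits directly on C2, an atom whose bond to O8 breaks, and it stays on C2 in the product.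

A gap is called only where it is larger than 1.0 kcal/mol; a barrier means, for both members, the height above the reactant at its lowest located minimum; the barriers are given in electronic energy, all of them at B3LYP-D3(BJ)/def2-SVP; no structure is optimised anew in the solvent model: the geometries are the gas-phase ones.

The 4-chlorophenyl member's barrier stands at 34.2 kcal/mol and the ethyl member's at 32.6 kcal/mol in the gas phase; the gap is 1.6 kcal/mol, and the lower barrier is the ethyl member's.

For the 4-chlorophenyl member the barrier in a conductor-like polarizable continuum model of toluene is 33.7 kcal/mol, for the ethyl member it is 31.3 kcal/mol, a gap of 2.4 kcal/mol with the ethyl member as the lower.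

Set against the gas phase, the conductor-like model of toluene moves the 4-chlorophenyl member's barrier by -0.5 kcal/mol and the ethyl member's by -1.3 kcal/mol; with its sign, as the ethyl member's barrier less the 4-chlorophenyl member's, the gap reads -1.6 kcal/mol and then -2.4 kcal/mol: a move of 0.8 kcal/mol.

Over 189 counted pairs, made of 157 reactions of this class, a single barrier moves by a median of 0.5 kcal/mol, the gap of a pair by a median of 0.3 kcal/mol, signs left aside; eight of ten gaps stay within 0.6 kcal/mol; among the 73 pairs with a called gap in the gas phase the order is the same in the conductor-like model of toluene for 63, the other way round for none and too close to call for 10; this pair is one of those counted.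

Turning to a further pair of the class, what the gap is in the gas phase serves as the estimate in the conductor-like model of toluene, and eight of ten stay within 0.6 kcal/mol of that; the barriers themselves move somewhat further: 0.5 kcal/mol in the median against 0.3 kcal/mol, less than twice as far; none of these numbers says how accurate the continuum model is.

This pair's gap moves by 0.8 kcal/mol, beyond the allowance of 0.6 kcal/mol; the ethyl member has the lower barrier in the gas phase and in the conductor-like model of toluene alike: the order holds.

How often such an estimate holds was counted on some computed cases of the class; for further cases it may hold less often.

The gas-phase barriers are better taken from ωB97M-V/def2-TZVP, which on the same geometries gives 42.0 kcal/mol for the 4-chlorophenyl member and 39.0 kcal/mol for the ethyl member.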